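`F[C:7]F.F[C:4]1=[CH:2]CCCC1>>F[C:7]1(F)[C@:4]2(F)CCCC[C@H:2]12` and `F[C:7]F.FC(F)[C:4]1=[CH:2]CCCC1>>FC(F)[C@:4]12CCCC[C@H:2]1[C:7]2(F)F`

The two reactions shown share their class: either one, taken from left to right as drawn, is an addition of a singlet carbene to an alkene (cyclopropanation).

Same in both reactions: the left-hand side pairs a carbene, whose carbon bears two fluorine atoms, with a cyclohexene ring, and the right-hand side is one bicyclic molecule, a cyclopropane ring fused to a six-membered ring. The carbene carbon is C7. The ring double bond is C4-C2, and C2 carries one hydrogen. The right-hand side has two bonds that the left-hand side lacks: C7-C4 and C7-C2 are new. C4-C2 drops to a single bond, and no bond between two atoms is gone. C7, C4 and C2 make up the new ring, with C4-C2 as the shared edge of the two rings.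

The one group that changes sits on C4. In the fluoro member it is a fluorine atom; in the difluoromethyl member it is a difluoromethyl group, attached through its own carbon. On the left-hand side that group stands on C4, an atom of the double bond and a direct neighbour of C2. On the right-hand side it stands on C4 again, now a ring-fusion carbon bonded to both C7 and C2. In both members, then, the group is on an atom whose bonds change, on each side of the reaction.

The four numbers rest on the structures optimised at B3LYP-D3(BJ)/def2-SVP; neither the kind of energy nor the medium changes: each number is an electronic reaction energy in the gas phase; a reaction energy is, for both members, the difference between the separate, relaxed molecules of the two sides, left-hand side subtracted from right-hand side; reaction energies are ranked with their signs, the more negative being the lower, and not ranked at 1.0 kcal/mol or less apart.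

At M06-2X/def2-TZVP, -45.3 kcal/mol is computed as the reaction energy of the fluoro member, -50.6 kcal/mol as that of the difluoromethyl member; the two differ by 5.3 kcal/mol, with the difluoromethyl member the lower.

At ωB97M-V/def2-TZVP the reaction energy of the fluoro member is -42.5 kcal/mol and that of the difluoromethyl member -47.5 kcal/mol; the difluoromethyl member's reaction energy is the lower of the two, by 5.0 kcal/mol.

The difference, the difluoromethyl member's reaction energy less the fluoro member's, is what a formal exchange would cost or give: the difluoromethyl member's reaction forwards together with the fluoro member's backwards.

On going from M06-2X/def2-TZVP to ωB97M-V/def2-TZVP the reaction energy of the fluoro member shifts by +2.8 kcal/mol, the one of the difluoromethyl member by +3.1 kcal/mol; the difference reads -5.3 kcal/mol at M06-2X/def2-TZVP and -5.0 kcal/mol at ωB97M-V/def2-TZVP and so changes by 0.3 kcal/mol.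

For this class the count runs over 108 pairs, which draw on 79 reactions: signs aside, the median is 2.8 kcal/mol for a reaction energy's shift and 0.2 kcal/mol for a difference's change, and 0.5 kcal/mol bounds the change in eight pairs out of ten; of 66 pairs with a lower member at M06-2X/def2-TZVP, that member is still the lower at ωB97M-V/def2-TZVP in 59, the other one in none, and the call is too close in 7; this pair was itself counted for the class.

Looking ahead to the next pair of this class, estimate the difference at ωB97M-V/def2-TZVP by the one at M06-2X/def2-TZVP; eight times out of ten the two lie within 0.5 kcal/mol; in 59 of the 66 ranked pairs the lower member stays the same; one reaction energy alone shifts by 2.8 kcal/mol in the median, at least double the 0.2 kcal/mol of a difference; the accuracy of either level is not what these counts test.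

In this pair the difference changes by 0.3 kcal/mol, within the rule's 0.5 kcal/mol; and the difluoromethyl member keeps the lower reaction energy from M06-2X/def2-TZVP to ωB97M-V/def2-TZVP.

How often such an estimate holds was counted on some computed cases of the class; for further cases it may hold less often.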